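For `CO/[CH:4]=[CH:2]/[CH:10]=[CH:8]\[CH:11]=[CH:7]/[CH2:1]C(F)(F)F>>CO[CH2:4]\[CH:2]=[CH:10]/[CH:8]=[CH:11]\[CH:7]=[CH:1]/C(F)(F)F`, which bonds have to be made and broken, and what barrier does the calculation give for this step?

One bond has to be made, H1-C4, and one has to be broken, H1-C1. As drawn, from left to right, this step is a [1,7]-sigmatropic hydrogen shift. Take the reactant from its left-hand end. C4 carries a methoxy group, bonded through its oxygen, and one hydrogen of its own, and it is doubly bonded to C2. From C2 the chain runs on through C10, C8, C11 and C7 to C1, seven carbons from end to end, with double bonds between C4 and C2, between C10 and C8, and between C11 and C7. These three double bonds alternate with the single bonds C10-C2 and C11-C8, and C7 is singly bonded to C1. C1 is the saturated end of the chain: it carries H1, a second hydrogen and a trifluoromethyl group. H1 therefore has to pass from one end of the chain to the other, from C1 to C4. All six carbon-carbon bonds between those two ends take part. C2-C4, C8-C10 and C7-C11 each drop to a single bond. C1-C7, C11-C8 and C10-C2 each rise to a double bond. In the product, C4 is a saturated carbon bearing the methoxy group and two hydrogens, the former H1 among them, and C1 is a doubly bonded carbon bearing the trifluoromethyl group and one hydrogen.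

Barriers from the reactant at its lowest located minimum, in electronic energy, in the gas phase, on geometries optimised at B3LYP-D3(BJ)/def2-SVP. From B3LYP-D3(BJ)/def2-SVP to B3LYP-D3(BJ)/def2-TZVP this step's barrier goes from 33.5 kcal/mol to 36.7 kcal/mol: by +3.2 kcal/mol. Over 210 steps of the class, computed alike, that change has a median of +2.2 kcal/mol; its middle eight tenths run from +1.7 kcal/mol to +2.8 kcal/mol: this step lies over the upper end of that span. For a next step of this class computed alike: add the class's median to the barrier at B3LYP-D3(BJ)/def2-SVP and allow for 0.6 kcal/mol: in eight of ten or more of these steps the sum lay that near the barrier at B3LYP-D3(BJ)/def2-TZVP. For this step the sum did not come within the allowance: 35.7 kcal/mol, 1.0 kcal/mol from its barrier at B3LYP-D3(BJ)/def2-TZVP; with nothing added the two barriers lie 3.2 kcal/mol apart; this step is itself among the 210 steps counted.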